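`C/[CH:6]=[CH:1]/[CH:2]=[CH2:5].C/[N:7]=[CH:3]/C1OCCO1`

What does one group on C3 do to the barrier of this ring closure, and what does it do to the transition state? Look at the 1,3-dioxolan-2-yl member, drawn with its labels: `C/[CH:6]=[CH:1]/[CH:2]=[CH2:5].C/[N:7]=[CH:3]/C1OCCO1>>C[C@@H:6]1[CH:1]=[CH:2][CH2:5][C@H:3](C2OCCO2)[N:7]1C`. The diene is `C=C/C=C/C`, and its partner here is `C/N=C/C1OCCO1`. The propyl member keeps that diene and takes `CCC/C=N/C` as its partner.

Now read the drawing with me. C5-C3 forms, C6-N7 forms, and the six atoms C6, C1, C2, C5, C3 and N7 close a ring. C3-N7 drops to a single bond, C2-C1 rises to a double bond, and C5-C2 and C1-C6 each drop to a single bond. Where does the change sit? On C3 itself, an atom that gains a new bond, and right next to N7, which gains one too.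

You have three open questions, then. Does the barrier move? What happens to the charges on the reacting atoms? How evenly do the two new bonds come in?

Unless the sentence names something else, read every energy as electronic energy at ωB97M-V/def2-TZVP on geometries from B3LYP-D3(BJ)/def2-SVP in the gas phase and every barrier as measured from the separated molecules. For this pair, from the 1,3-dioxolan-2-yl member to the propyl member the barrier in electronic energy above the separated molecules at ωB97M-V/def2-TZVP//B3LYP-D3(BJ)/def2-SVP in the gas phase goes up by 2.2 kcal/mol, from 24.0 kcal/mol to 26.2 kcal/mol.

Now take each transition state in turn. By bond order is meant the Wiberg bond order in the IAO basis, by charge the IAO charge, at B3LYP-D3(BJ)/def2-SVP. Which atom do you ask about next? C3, the one carrying the group: the charge on C3 at the transition state of the propyl member, 0.03 e, is more positive than that at the transition state of the 1,3-dioxolan-2-yl member, -0.01 e. What about N7, bonded to C3? The charge on N7 at the transition state of the propyl member, -0.28 e, is more positive than that at the transition state of the 1,3-dioxolan-2-yl member, -0.32 e. And C5, the diene end that meets C3? The 1,3-dioxolan-2-yl member shows a charge of -0.29 e on C5 at the transition state of the 1,3-dioxolan-2-yl member, and the propyl member shows a charge of -0.31 e on C5 at the transition state of the propyl member.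

How far have the forming bonds C5-C3 and C6-N7 come? Here the two members are about the same in the mean share of their change in bond order that the two forming bonds have made and the charge on C6, all at the transition state. How evenly do they change? The synchronicity at the transition state of the 1,3-dioxolan-2-yl member, 0.89, is smaller than that at the transition state of the propyl member, 0.98. At the transition state of the propyl member, C6-N7 and C5-C3 are about equally far along.

Where does the step end? The reaction energy in electronic energy between the separate, relaxed molecules of the two sides at ωB97M-V/def2-TZVP//B3LYP-D3(BJ)/def2-SVP in the gas phase for the 1,3-dioxolan-2-yl member, -33.5 kcal/mol, is lower than that for the propyl member, -30.5 kcal/mol.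

Finally, set this beside the barriers you began with: the barrier in electronic energy above the separated molecules at B3LYP-D3(BJ)/def2-SVP in the gas phase for the 1,3-dioxolan-2-yl member, 16.7 kcal/mol, is lower than that for the propyl member, 20.2 kcal/mol.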